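Look at what sits on the reacting atoms in `C[C:5]#[N+:4][S-:8].c1coc([CH:2]=[O:1])n1>>C[C:5]1=[N:4][S:8][O:1][C@H:2]1c1ncco1`. C5 carries a methyl group, and C2 carries one hydrogen and an oxazole ring, attached through the ring carbon that lies between the ring oxygen and the ring nitrogen. The step drawn here, read from left to right, is a 1,3-dipolar cycloaddition of a nitrile sulfide to a carbonyl group. This way round is one of two ways in which these two partners could add; calculation alone does not settle which way such partners take in an experiment. What are the two molecules? On the left you have the nitrile sulfide, a chain of three atoms, C5, N4 and S8, with C5-N4 drawn as a triple bond, a formal plus charge on N4 and a formal minus charge on S8. Beside it stands an aldehyde, with C2-O1 drawn as a double bond. Which bonds change? C5-C2 forms, joining the carbon end of the chain to the carbonyl carbon, and S8-O1 forms, joining the sulfur end to the carbonyl oxygen. C2-O1 drops to a single bond, and C5-N4 is drawn as a double bond in the product, which carries no formal charges. What do you end up with? You get a five-membered ring of C5, N4, S8, O1 and C2, in which C2 is a stereocentre. Each barrier stands above the separated molecules; every structure stays as optimised in the gas phase; a solvent model changes the energy alone; the level is B3LYP-D3(BJ)/def2-SVP throughout, and the kind of energy is electronic. For this step the calculation gives a barrier of 10.6 kcal/mol in the gas phase and of 15.9 kcal/mol in a conductor-like polarizable continuum model of acetonitrile: a change of +5.3 kcal/mol. Looking at all 49 counted steps of this class, the median of the shifts is +3.8 kcal/mol, and +2.1 kcal/mol to +5.4 kcal/mol is the span of eight in ten; this step is not one of the counted; it lies within that span; most steps with a note of their own were left out of such counts, and so was this one. Should a further step of the class come up, add 3.8 kcal/mol to its barrier in the gas phase to estimate the one in the conductor-like model of acetonitrile, plus or minus 1.7 kcal/mol (so far does the span reach from its median); that margin is on the change of medium alone. Worked through for this step, 10.6 kcal/mol plus 3.8 kcal/mol equals 14.4 kcal/mol; computed in the conductor-like model of acetonitrile, the barrier is 15.9 kcal/mol; the gap, 1.5 kcal/mol, lies inside the margin; with nothing added the gap would be 5.3 kcal/mol.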